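`c1ccc(O/[C:1](=[CH:9]/[CH:6]=[CH2:5])[CH:4]=[CH2:3])cc1`

Look first at what hangs on the chain as drawn. A phenoxy group sits on C1 through its oxygen, and C1 also carries a vinyl arm made of C4 and C3, while its double bond runs to C9. From C9 a second vinyl arm goes on through C6 to C5. So you have three double bonds in a row, with the phenoxy group on the middle one, and both ends, C3 and C5, are bare methylene carbons. Here is the step: `c1ccc(O/[C:1](=[CH:9]/[CH:6]=[CH2:5])[CH:4]=[CH2:3])cc1>>c1ccc(O[C:1]2=[CH:4][CH2:3][CH2:5][CH:6]=[CH:9]2)cc1`. As drawn, from left to right, this step is a 6 pi electrocyclic ring closure.

Compare the two sides of the arrow. C5-C3 forms. C1-C4 rises to a double bond, and C6-C9 rises to a double bond. C9-C1 drops to a single bond, C4-C3 drops to a single bond, and C5-C6 drops to a single bond. The ring of the product holds six carbon atoms, and the phenoxy group stays on C1.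

What should you expect from the structures alone? The forecaster thought that the chain would lose conjugation on the way to the new bond and that this should cost energy. It judged that the phenoxy group would take only a small amount off the barrier. The forecaster reasoned that a new sigma bond in place of a pi bond would make the step strongly exothermic. It expected an early transition state, with C5 and C3 still apart. The forecaster pictured a continuous path with no intermediate, and it expected one stage.

Now walk along the path with your eye on the two methylene ends. Here the level is B3LYP-D3(BJ)/def2-SVP in the gas phase, energies are told in electronic energy and a barrier is measured from the minimum at the reactant end of the path, save where something else is named. By bond order is meant the Wiberg bond order in the IAO basis, by charge the IAO charge. Watch C5-C3 here: at 1% of the stretch of the path in which the bonds change, the electronic energy at B3LYP-D3(BJ)/def2-SVP in the gas phase is 6.8 kcal/mol above the minimum at the reactant end of the path, with C5-C3 at 2.82 Å (bond order 0.06).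

Where does the transition state lie? The transition state is reached at 49% of the stretch of the path in which the bonds change. And the new bond, how does it stand against that? C5-C3 is half changed at 54% of that stretch. The blind forecast that the transition state would be early does not hold: judged by how far the bond change has come at the transition state, 42% (under 40% early, over 60% late), the transition state is central; the per cent of the stretch says where it lies on the way, which is another measure.

How high is the pass you have to cross? The calculation finds a barrier of 23.3 kcal/mol above the minimum at the reactant end of the path, in electronic energy at ωB97M-V/def2-TZVP//B3LYP-D3(BJ)/def2-SVP in the gas phase. Beside it stands a barrier of 19.5 kcal/mol above the minimum at the reactant end of the path, in electronic energy at B3LYP-D3(BJ)/def2-SVP in the gas phase. The blind forecast of 28.0 kcal/mol for the barrier in electronic energy above the minimum at the reactant end of the path at B3LYP-D3(BJ)/def2-SVP in the gas phase turned out 8.5 kcal/mol too high.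

Turning to the form of the path, the blind forecast that the path would run in one stage holds: the path runs in one stage.

And on the descent, where does C5-C3 stand? At 95% of the stretch of the path in which the bonds change, the electronic energy at B3LYP-D3(BJ)/def2-SVP in the gas phase is 8.4 kcal/mol below the minimum at the reactant end of the path, with C5-C3 at 1.73 Å (bond order 0.95). At 95% of that stretch the path is not yet at its end: the energy there lies 16.4 kcal/mol above the minimum at the product end of the path. The step comes with a -24.8 kcal/mol reaction energy between the minima at the two ends of the path, in electronic energy at B3LYP-D3(BJ)/def2-SVP in the gas phase.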